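I start with the drawing. The step is `C/[N:5]=[N+:3](\C)[N-:9]C.c1coc([C:6]#[CH:7])n1>>C[N:5]1[N:3](C)[N:9](C)[C:6](c2ncco2)=[CH:7]1`. Each of the three nitrogens of the first molecule carries a methyl group. N3 sits in the middle and bears the positive charge. N9 bears the negative charge. N5 is joined to N3 by a double bond. On the other molecule, C7 is the alkyne end with its hydrogen. C6 carries the oxazole ring, attached through the carbon between the ring's oxygen and nitrogen.

As drawn, from left to right, this step is a 1,3-dipolar cycloaddition of an azimine to an alkyne.

So N5-C7 forms and N9-C6 forms. N5-N3 drops to a single bond. C7-C6 goes from triple to double as drawn. The atoms N5, N3, N9, C6 and C7 close a five-membered ring.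

How hard should this be? The forecaster reasoned that the azimine should be highly reactive. It expected the nitrogen ends to be electron-rich and the highest occupied orbital to sit high. It thought those ends would need little distortion. It reasoned that the oxazolyl ring should lower the empty orbital of the alkyne. It expected a barrier below that of an alkyl azide with the same alkyne.

And the energy released? The forecaster reasoned that trading a triple bond for a double bond and two new bonds to nitrogen should release energy. It expected the charge separation of the azimine to vanish. It expected the two nitrogen-nitrogen single bonds and the three methyl groups to cost something. It thought the ring would miss the extra stabilization a triazole would gain. It expected less energy released than for the same alkyne with an azide.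

I need a number now. What follows is electronic energy at ωB97M-V/def2-TZVP on geometries from B3LYP-D3(BJ)/def2-SVP in the gas phase wherever nothing else is named, with each barrier counted from the separated molecules. The calculation gives a barrier of 16.3 kcal/mol in electronic energy above the separated molecules at ωB97M-V/def2-TZVP//B3LYP-D3(BJ)/def2-SVP in the gas phase. The blind forecast of 13.0 kcal/mol for the barrier in electronic energy above the separated molecules at ωB97M-V/def2-TZVP//B3LYP-D3(BJ)/def2-SVP in the gas phase came out 3.3 kcal/mol too low.

I go on to the other kinds of energy. Zero-point energy is the vibrational energy a molecule keeps even at absolute zero. That term gives me a barrier of 17.0 kcal/mol in electronic energy with zero-point energy above the separated molecules at ωB97M-V/def2-TZVP//B3LYP-D3(BJ)/def2-SVP in the gas phase. Enthalpy comes next, with a barrier of 16.9 kcal/mol in enthalpy above the separated molecules at ωB97M-V/def2-TZVP//B3LYP-D3(BJ)/def2-SVP in the gas phase. Free energy is my next stop, at a barrier of 29.2 kcal/mol in free energy (harmonic, 1 atm) above the separated molecules at ωB97M-V/def2-TZVP//B3LYP-D3(BJ)/def2-SVP in the gas phase. For the low modes I write down a barrier of 30.2 kcal/mol in free energy (low modes after Grimme, 1 atm) above the separated molecules at ωB97M-V/def2-TZVP//B3LYP-D3(BJ)/def2-SVP in the gas phase. For the standard state I take a barrier of 27.3 kcal/mol in free energy (harmonic, 1 M) above the separated molecules at ωB97M-V/def2-TZVP//B3LYP-D3(BJ)/def2-SVP in the gas phase. With both choices made I have a barrier of 28.3 kcal/mol in free energy (low modes after Grimme, 1 M) above the separated molecules at ωB97M-V/def2-TZVP//B3LYP-D3(BJ)/def2-SVP in the gas phase.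

Now I hold the geometries fixed and change the level. The barrier in electronic energy above the separated molecules in the gas phase, always with the saddle point and the minima on both sides as optimised at B3LYP-D3(BJ)/def2-SVP, comes to 10.3 kcal/mol at B3LYP-D3(BJ)/def2-SVP, 17.9 kcal/mol at B3LYP/6-31G(d), 14.8 kcal/mol at B3LYP-D3(BJ)/def2-TZVP, 8.8 kcal/mol at PBE0-D3(BJ)/def2-SVP and 16.3 kcal/mol at ωB97M-V/def2-TZVP. I take the shifts one at a time. In electronic energy in the gas phase, the change from B3LYP-D3(BJ)/def2-SVP to B3LYP/6-31G(d)//B3LYP-D3(BJ)/def2-SVP raises the barrier, counted from the separated molecules, by 7.6 kcal/mol. Then, in electronic energy in the gas phase, the change from B3LYP-D3(BJ)/def2-SVP to B3LYP-D3(BJ)/def2-TZVP//B3LYP-D3(BJ)/def2-SVP raises the barrier, counted from the separated molecules, by 4.5 kcal/mol. Then, in electronic energy in the gas phase, the change from B3LYP-D3(BJ)/def2-SVP to PBE0-D3(BJ)/def2-SVP//B3LYP-D3(BJ)/def2-SVP lowers the barrier, counted from the separated molecules, by 1.6 kcal/mol.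

Solvent comes last, and four continuum treatments await. Going from the gas phase to a conductor-like polarizable continuum model of toluene at B3LYP-D3(BJ)/def2-SVP, in electronic energy, raises the barrier, counted from the separated molecules, by 1.1 kcal/mol. Next, going from the gas phase to the SMD (solvation model based on density) continuum model of toluene at B3LYP-D3(BJ)/def2-SVP, in electronic energy, moves the barrier, counted from the separated molecules, by 0.2 kcal/mol, which counts as about the same. Next, going from the gas phase to a conductor-like polarizable continuum model of acetonitrile at B3LYP-D3(BJ)/def2-SVP, in electronic energy, raises the barrier, counted from the separated molecules, by 1.9 kcal/mol. Then, going from the gas phase to the SMD (solvation model based on density) continuum model of acetonitrile at B3LYP-D3(BJ)/def2-SVP, in electronic energy, moves the barrier, counted from the separated molecules, by 1.0 kcal/mol, which counts as about the same.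

Now I look at where the step leads. The path shows a reaction energy of -51.0 kcal/mol in electronic energy between the minima at the two ends of the path at ωB97M-V/def2-TZVP//B3LYP-D3(BJ)/def2-SVP in the gas phase. I also note a reaction energy of -50.0 kcal/mol in electronic energy between the minima at the two ends of the path at B3LYP-D3(BJ)/def2-SVP in the gas phase. I count a reaction energy of -58.3 kcal/mol in electronic energy between the separate, relaxed molecules of the two sides at ωB97M-V/def2-TZVP//B3LYP-D3(BJ)/def2-SVP in the gas phase. The blind forecast of -48.0 kcal/mol for the reaction energy in electronic energy between the separate, relaxed molecules of the two sides at ωB97M-V/def2-TZVP//B3LYP-D3(BJ)/def2-SVP in the gas phase came out 10.3 kcal/mol too high.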